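The methyl member is drawn as `O=C1CC[N+:1](=[CH2:8])[N-:2]1.C[CH:5]=[CH2:3]>>C[C@@H:5]1[N:2]2C(=O)CC[N:1]2[CH2:8][CH2:3]1`, and the formyl member as `O=C1CC[N+:1](=[CH2:8])[N-:2]1.O=C[CH:5]=[CH2:3]>>O=C[C@@H:5]1[N:2]2C(=O)CC[N:1]2[CH2:8][CH2:3]1`.

One class holds both reactions shown: taken from left to right as drawn, either one is a 1,3-dipolar cycloaddition of an azomethine imine to an alkene.

The single change between the two structures is the group on C5: a methyl group in the methyl member, a formyl group in the formyl member. On the left-hand side of each reaction stand two separate molecules. One is the azomethine imine, the same in both: a five-membered ring with two neighbouring nitrogens and a ring carbonyl. In it N1 carries a formal positive charge and a double bond to the methylene carbon C8, while N2, next to the ring carbonyl, carries a formal negative charge. The other molecule is the alkene, with a double bond C3-C5, where C3 is a methylene end and C5 bears the group. The right-hand side is one neutral molecule, with two five-membered rings sharing a nitrogen-nitrogen bond. It has two bonds that the left-hand side has not: C8-C3 and N2-C5. No bond is gone altogether: C8-N1 drops to a single bond, and C3-C5 drops to a single bond. The group stands directly on an atom whose bonds change, C5, on both sides: on an alkene carbon on the left, on a ring carbon bonded to N2 and C3 on the right.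

In the solvent model no structure is relaxed again: reactants and products stand as optimised in the gas phase; either member's reaction energy is a difference between the separate, relaxed molecules of the two sides: right-hand side less left-hand side; the reaction energies compared are electronic ones, from the single level B3LYP-D3(BJ)/def2-SVP; a difference of 1.0 kcal/mol or less is too close to call; above that, the lower reaction energy is the more negative or less positive one.

For the reaction energy in the gas phase the calculation returns -44.6 kcal/mol for the methyl member and -40.1 kcal/mol for the formyl member: the methyl member is lower in reaction energy by 4.5 kcal/mol.

In a conductor-like polarizable continuum model of acetonitrile the methyl member shows a reaction energy of -38.0 kcal/mol, the formyl member one of -31.7 kcal/mol, so that the methyl member lies 6.3 kcal/mol lower.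

Run the formyl member's reaction forwards and the methyl member's backwards, on paper: the energy of that exchange is the formyl member's reaction energy less the methyl member's.

On going from the gas phase to the conductor-like model of acetonitrile the reaction energy of the methyl member shifts by +6.6 kcal/mol, the one of the formyl member by +8.4 kcal/mol; the difference between the two changes by 1.8 kcal/mol, from +4.5 kcal/mol to +6.3 kcal/mol.

For 288 counted pairs from 303 reactions of the class, a pair's difference changes by a median of 0.8 kcal/mol, against 5.5 kcal/mol for a reaction energy alone, both as sizes; in eight pairs out of ten the change is 1.6 kcal/mol or less; for the 200 pairs that can be ranked in the gas phase, the ranking in the conductor-like model of acetonitrile is the same in 165, reversed in 3 and too close to call in 32; this pair is one of the pairs counted for the class.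

On a further pair from this class, the difference in the conductor-like model of acetonitrile can be put equal to the one in the gas phase, a rule that is off by 1.6 kcal/mol or less eight times out of ten; the ranking is kept in 165 of 200 ranked pairs; for a single reaction energy the median shift is 5.5 kcal/mol: at least twice a difference's 0.8 kcal/mol; the 1.6 kcal/mol reflects how the differences scatter, not how accurate the continuum model is.

The rule, applied to this pair, misses by 1.8 kcal/mol, outside the 1.6 kcal/mol allowed; in the gas phase as in the conductor-like model of acetonitrile, the lower reaction energy belongs to the methyl member.

How often such an estimate holds was counted on some computed cases of the class; for further cases it may hold less often.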